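The groups on and next to the reacting atoms can be read off the reaction as drawn: `COC(OC)[C:4]#[CH:5].C[S:6][OH:8]>>COC(OC)[C:4](=[CH2:5])[S@@:6](C)=[O:8]`. The step drawn here, read from left to right, is a syn addition of a sulfenic acid to an alkyne over five centres, giving the vinyl sulfoxide. The alkyne `[CH:5]#[C:4]C(OC)OC` is a terminal one. C5 is its end carbon and bears one hydrogen, while C4 carries a single substituent, a dimethyl acetal carbon with two methoxy groups and one hydrogen. The partner `C[S:6][OH:8]` has a methyl group and the hydroxyl oxygen O8 on S6, and O8 holds H8. Two bonds form and one breaks. H8 passes from O8 to the end carbon: O8-H8 breaks and C5-H8 forms. At the internal carbon, C4-S6 forms. C5-C4 drops to a double bond. What is new in `[CH2:5]=[C:4](C(OC)OC)[S@@:6](C)=[O:8]` is a methylene end at C5 and a sulfoxide sulfur on C4: S6 bears C4, the methyl group and a double bond to O8, and it is drawn with one defined configuration. On geometries from B3LYP-D3(BJ)/def2-SVP throughout: electronic energies in the gas phase, with barriers from the separated molecules. This step's barrier reads 2.2 kcal/mol at B3LYP-D3(BJ)/def2-SVP and 5.5 kcal/mol at B3LYP-D3(BJ)/def2-TZVP, a move by +3.3 kcal/mol. The moves of 338 steps computed alike in its class have the median +1.7 kcal/mol; eight of ten of those steps lie between +1.2 kcal/mol and +2.8 kcal/mol: this step lies over the upper end of that span. The barrier at B3LYP-D3(BJ)/def2-TZVP of a next step computed alike is estimated by its barrier at B3LYP-D3(BJ)/def2-SVP with the class's median added, give or take 1.1 kcal/mol: the sum lay that near in eight of ten or more of the steps counted. With no median added, this step's two barriers, 2.2 kcal/mol and 5.5 kcal/mol, are 3.3 kcal/mol apart; counting the median in, the sum is 3.9 kcal/mol, the distance 1.6 kcal/mol: outside the allowance. This step is itself among the 338 steps counted.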